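Start with the drawing: `C[N:4]=[N+:9]=[N-:5].Fc1cc(F)cc(C[C:8]#[CH:1])c1>>C[n:4]1[n:9][n:5][cH:1][c:8]1Cc1cc(F)cc(F)c1`. On the azide, N4 carries the methyl group, N9 sits in the middle of the chain and N5 is the open end. On the alkyne, C8 carries a methylene link to a difluorophenyl ring, and C1 carries a hydrogen. The two fluorines sit at the meta positions of that ring, and neither is on a reacting atom. Two new bonds form, N4-C8 and N5-C1. The product ring holds five atoms: N4, N9, N5, C1 and C8. In the product, the methyl group on N4 and the methylene link on C8 stand on neighbouring ring atoms. Every atom of both partners ends up in the product.

The step drawn here, read from left to right, is a 1,3-dipolar cycloaddition of an azide to an alkyne.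

The forecaster reasoned that bending the azide and distorting the alkyne would cost energy. The forecaster judged that the group on C8 and the remote fluorines would give no strong polarization to lower the barrier. It expected extra repulsion between the group on C8 and the methyl group on N4. It expected this repulsion to push the barrier up. For the far end of the step, the forecaster reasoned that two pi bonds would be traded for two sigma bonds and that a new ring would be built.

So how high is the climb? The level is ωB97M-V/def2-TZVP//B3LYP-D3(BJ)/def2-SVP in the gas phase, the energies are given in electronic energy and a barrier is counted from the separated molecules, unless something else is named. The calculation gives an 18.1 kcal/mol barrier at ωB97M-V/def2-TZVP//B3LYP-D3(BJ)/def2-SVP in the gas phase, in electronic energy, above the separated molecules. The blind forecast of 27.0 kcal/mol for the barrier in electronic energy above the separated molecules at ωB97M-V/def2-TZVP//B3LYP-D3(BJ)/def2-SVP in the gas phase lies 8.9 kcal/mol over the calculated value.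

A chemist reading this number should also ask what the method does to it. The barrier in electronic energy above the separated molecules in the gas phase, always with the saddle point and the minima on both sides as optimised at B3LYP-D3(BJ)/def2-SVP, comes to 12.1 kcal/mol at B3LYP-D3(BJ)/def2-SVP, 18.6 kcal/mol at B3LYP/6-31G(d), 11.9 kcal/mol at PBE0-D3(BJ)/def2-SVP and 18.1 kcal/mol at ωB97M-V/def2-TZVP. Set against B3LYP-D3(BJ)/def2-SVP, B3LYP/6-31G(d)//B3LYP-D3(BJ)/def2-SVP raises the barrier, counted from the separated molecules, by 6.5 kcal/mol; both barriers are in electronic energy in the gas phase. Beside that, set against B3LYP-D3(BJ)/def2-SVP, PBE0-D3(BJ)/def2-SVP//B3LYP-D3(BJ)/def2-SVP moves the barrier, counted from the separated molecules, by 0.2 kcal/mol: the two values count as about the same; both barriers are in electronic energy in the gas phase.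

Solvent comes last, with two continuum models for each of two solvents. Going from the gas phase to a conductor-like polarizable continuum model of acetonitrile at B3LYP-D3(BJ)/def2-SVP, in electronic energy, raises the barrier, counted from the separated molecules, by 2.2 kcal/mol. For the second acetonitrile model, going from the gas phase to the SMD (solvation model based on density) continuum model of acetonitrile at B3LYP-D3(BJ)/def2-SVP, in electronic energy, raises the barrier, counted from the separated molecules, by 1.2 kcal/mol. Toluene gets the same treatment, and going from the gas phase to a conductor-like polarizable continuum model of toluene at B3LYP-D3(BJ)/def2-SVP, in electronic energy, raises the barrier, counted from the separated molecules, by 1.3 kcal/mol. In the second toluene model, going from the gas phase to the SMD (solvation model based on density) continuum model of toluene at B3LYP-D3(BJ)/def2-SVP, in electronic energy, moves the barrier, counted from the separated molecules, by 0.2 kcal/mol: the two values count as about the same.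

And where does the step end? The path closes with a reaction energy of -70.8 kcal/mol at ωB97M-V/def2-TZVP//B3LYP-D3(BJ)/def2-SVP in the gas phase, in electronic energy, between the minima at the two ends of the path. The same path also carries a reaction energy of -69.5 kcal/mol at B3LYP-D3(BJ)/def2-SVP in the gas phase, in electronic energy, between the minima at the two ends of the path. The two sides stand at a reaction energy of -76.4 kcal/mol at ωB97M-V/def2-TZVP//B3LYP-D3(BJ)/def2-SVP in the gas phase, in electronic energy, between the separate, relaxed molecules of the two sides. On the reaction energy, the blind forecast of -60.0 kcal/mol for the reaction energy in electronic energy between the separate, relaxed molecules of the two sides at ωB97M-V/def2-TZVP//B3LYP-D3(BJ)/def2-SVP in the gas phase lies 16.4 kcal/mol over the calculated value.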